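The step as drawn: `n1(C)c(-c2sc(nn2)N/N=C\c2ccc(cc2)[O-])ncc1[N+:5]([O-:3])=O.[CH3:8][Br:1]>>c1(sc(N/N=C\c2ccc([O-])cc2)nn1)-c1ncc([N+:5]([O:3][CH3:8])=O)n1C.[Br-:1]`. Start with the reacting carbon. C8 in the bromomethane is a plain methyl carbon, carrying three hydrogens and Br1, and nothing else sits next to it. The substrate brings O3, one of the two oxygens of a nitro group; O3 is drawn with a negative charge and N5 with a positive one. N5 is bonded to a ring carbon. That ring has five atoms, two of them nitrogens, and one of those nitrogens carries a methyl group. The substrate holds a second negatively charged oxygen, on a benzene ring at the other end of the molecule; that oxygen stays out of this step as drawn.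

The drawing shows an SN2 attack on an alkyl halide by an anion.

On the drawing, O3-C8 forms and C8-Br1 breaks. In the product O3 carries the methyl group, N5 keeps both its oxygens, and bromide stands on its own as an anion. That leaves some plain questions. How long are these two bonds at the transition state, what angle do O3, C8 and Br1 make there, and how large is the barrier?

The two bonds come out with O3-C8 measuring 1.72 Å and C8-Br1 at 2.67 Å at the saddle. Across the three atoms the calculation yields O3-C8-Br1 at 175° in the transition structure. The distances to set beside these are a C8-Br1 distance of 1.94 Å at the path's reactant end and an O3-C8 distance of 1.50 Å at the end of the path.

What about the bonding itself? Here, Wiberg bond orders and charges were computed with GFN2-xTB. The two reacting bonds carry a bond order of 0.64 for O3-C8 at the saddle and a bond order of 0.21 for C8-Br1. O3 is also bonded to N5. That bond carries a bond order of 1.10 for N5-O3.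

Which partner gives up charge? In the calculation, the substrate has given up charge at the transition state, and the bromomethane has taken up charge at the transition state.

That leaves the height of the step. For this, the measure is gas-phase electronic energy, from the partners' complex, save where noted. The energies and geometries were obtained with OrbMol v2 (a neural network potential). The step has a barrier of 39.4 kcal/mol. The path began from one starting conformer. The potential approximates ωB97M-V in def2-TZVPD.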